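`[CH:9]#[N+:3][CH2-:7].C[C:8](C=O)=[CH2:4]>>C[C@@:8]1(C=O)[CH:9]=[N:3][CH2:7][CH2:4]1`

`[CH:9]#[N+:3][CH2-:7].CS(=O)(=O)[C:8](C)=[CH2:4]>>CS(=O)(=O)[C@@:8]1(C)[CH:9]=[N:3][CH2:7][CH2:4]1`

One class holds both reactions shown: taken from left to right as drawn, either one is a 1,3-dipolar cycloaddition of a nitrile ylide to an alkene.

In both members the left-hand side holds the same nitrile ylide, with C9 triply bonded to N3 and N3 singly bonded to the methylene carbon C7. The ylide has a positive formal charge on N3 and a negative one on C7. Its partner in both members is an alkene whose methylene end C4 is doubly bonded to C8, and C8 also carries a methyl group. The right-hand side of each member is a single molecule with a ring of five atoms, in the order C8, C9, N3, C7, C4. Two bonds form in both members: C9-C8 and C7-C4. C8-C4 drops to a single bond, the triple bond of the ylide stands as a carbon-nitrogen double bond in the ring, and the formal charges are gone. Every pair of atoms bonded on the left-hand side remains bonded on the right-hand side. The one group that is changed stands on C8, an atom whose bonds change. The formyl member has a formyl group there, bound through its carbon; the methylsulfonyl member has a methylsulfonyl group, bound through its sulfur. In each member the group sits on C8 on both sides.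

The same structures, those optimised in the gas phase, are used in both media; for both members the reaction energy is taken between the separate, relaxed molecules of the two sides, right-hand side less left-hand side; which member has the lower, that is the more negative, reaction energy is said only for differences above 1.0 kcal/mol; the level B3LYP-D3(BJ)/def2-SVP and electronic energy are common to the four reaction energies. Taken in the gas phase, the reaction energy is -64.5 kcal/mol in the formyl member's case and -73.6 kcal/mol in the methylsulfonyl member's, so that the methylsulfonyl member lies 9.1 kcal/mol lower. In a conductor-like polarizable continuum model of acetonitrile the formyl member shows a reaction energy of -63.8 kcal/mol, the methylsulfonyl member one of -72.4 kcal/mol: a difference of 8.6 kcal/mol, and the methylsulfonyl member lies lower. The difference, the methylsulfonyl member's reaction energy less the formyl member's, is what a formal exchange would cost or give: the methylsulfonyl member's reaction forwards together with the formyl member's backwards. Putting the conductor-like model of acetonitrile in place of the gas phase shifts the formyl member's reaction energy by +0.7 kcal/mol and the methylsulfonyl member's by +1.2 kcal/mol; that takes the difference from -9.1 kcal/mol to -8.6 kcal/mol: a change of 0.5 kcal/mol. For 149 pairs from 176 reactions of the class, by size, reaction energies shift by 0.5 kcal/mol in the median and differences change by 0.4 kcal/mol; eight in ten differences change by no more than 0.6 kcal/mol; a lower member can be named in the gas phase in 115 pairs: in the conductor-like model of acetonitrile the same member is lower in 111, the other in none, and the call is too close in 4; that count includes this pair. Given a further pair from this class, no correction is applied: the difference in the gas phase is taken over in the conductor-like model of acetonitrile, and eight times out of ten that misses by 0.6 kcal/mol or less; the ranking is kept in 111 of 115 ranked pairs; single reaction energies are shifted more, but less than twice as much: 0.5 kcal/mol against 0.4 kcal/mol in the median; the counts compare one setting with the other and give no verdict on the continuum model. The rule, applied to this pair, misses by 0.5 kcal/mol, within the 0.6 kcal/mol allowed; the ranking is the same both times: the methylsulfonyl member lies lower in the gas phase and in the conductor-like model of acetonitrile.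

How often such an estimate holds was counted on some computed cases of the class; for further cases it may hold less often.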